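`C[Si:3](C)(C)[C@@H:9]1[CH:2]=[CH:4][CH:6]=[C:1]1c1ncco1`

A trimethylsilyl group sits on C9 and an oxazole ring sits on its neighbour C1 in the reaction as drawn: `C[Si:3](C)(C)[C@@H:9]1[CH:2]=[CH:4][CH:6]=[C:1]1c1ncco1>>C[Si:3](C)(C)[C@H:2]1[CH:9]=[C:1](c2ncco2)[CH:6]=[CH:4]1`. The ring that carries them is a cyclopentadiene of five carbons, which run C9, C2, C4, C6, C1 and back to C9. C9 is the one saturated carbon of that ring, and it holds Si3, one hydrogen and its two ring neighbours, C2 and C1. The other four ring carbons make up the diene, with double bonds at C2-C4 and C6-C1 and the single bond C4-C6 between them. C1 stands at one end of that diene, and the oxazole ring is attached there through the carbon between its nitrogen and its oxygen. C2 stands at the other end and bears one hydrogen and no other group.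

Now the right side of the arrow. Si3 sits on C2, and C9 has become a double-bond carbon that still holds its hydrogen. The silyl group has moved one position round the ring, from C9 to its neighbour C2, and nothing has been added or taken away. Si3-C9 breaks and Si3-C2 forms. The double bonds of the ring are redrawn as well, and the new diene runs C9, C1, C6, C4. C1 now stands inside the diene with the oxazole ring still on it, and C9 stands between C1 and the silicon-bearing carbon C2.

How high is the barrier to this silicon move? Each number in a solvent rests on single points at the gas-phase geometries, in electronic energy at B3LYP-D3(BJ)/def2-SVP, and is set against the gas phase; the barrier is counted from the minimum at the reactant end of the path; up to 0.5 kcal/mol counts as about the same. The calculation finds a barrier of 15.1 kcal/mol in the gas phase for this step. C9 and C2 are the two ring carbons that trade the silicon. In the conductor-like model acetonitrile lowers the barrier by 1.4 kcal/mol and toluene lowers it by 0.8 kcal/mol. The oxazole ring stays as drawn on both sides of the arrow. In SMD acetonitrile lowers the barrier by 1.5 kcal/mol and toluene lowers it by 0.6 kcal/mol. The hydrogen on C9 stays on C9, and the hydrogen on C2 stays on C2. For each solvent the two continuum models, the conductor-like one and SMD, give barriers within 0.5 kcal/mol of each other. The three methyl groups stay on Si3 on both sides of the arrow. The charges are IAO charges. The labelled atoms are Si3 and the ring carbons C9, C2, C4, C6 and C1: at them Si3-C9 breaks, Si3-C2 forms, C9-C1 and C4-C6 each rise to a double bond, and C2-C4 and C6-C1 each drop to a single bond. The labelled atoms bear about as much charge, whatever its sign, at the transition state as at the reactant end of the path. Of every 100 steps computed alike whose labelled atoms bear about as much charge, signs aside, at the transition state, acetonitrile in the conductor-like model lowers the barrier in 46, leaves it about the same in 36 and raises it in 18: this step is one of the 46 with the lower barrier; in SMD acetonitrile lowers this step's barrier.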